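`O/[N:2]=[C:7](/O)[C:5](=[O:4])[NH2:6]`

One change between the two structures: N6 carries two hydrogens in `NC(=O)/C(O)=N\O` and one hydrogen plus a methyl group in `CNC(=O)/C(O)=N\O`. Everything else is identical. With labels, the hydrogen member reads `O/[N:2]=[C:7](/O)[C:5](=[O:4])[NH2:6]>>O[N:2]([C:7](O)=[C:5]=[O:4])[NH2:6]` and the methyl member reads `C[NH:6][C:5](=[O:4])/[C:7](O)=[N:2]\O>>C[NH:6][N:2](O)[C:7](O)=[C:5]=[O:4]`.

Where does the varied group sit relative to the reacting atoms? Directly on one of them. N6 starts out bonded to the carbonyl carbon C5 and ends up bonded to the oxime nitrogen N2. In both members N6-N2 forms. The link between C5 and N6 breaks. The amine nitrogen hops across from C5 to N2, with C7 as the atom in between, the N2-C7 double bond drops to a single bond, and the product is drawn with a ketene unit, C7 to C5 to O4. Four of the five labelled atoms make up the ring at the transition state; O4 lies outside it.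

Questions to keep open while reading the numbers. What does a methyl group on the migrating nitrogen do to the barrier? Does it change how long the two bonds to N6 are at the saddle point? Does it shift where the step ends?

Convention for the energies: unless something else is named, an energy here is an electronic energy at ωB97M-V/def2-TZVP on geometries from B3LYP-D3(BJ)/def2-SVP in the gas phase, and a barrier is counted from the minimum at the reactant end of the path. For the barrier, the calculation finds that going from the hydrogen member to the methyl member lowers the barrier in electronic energy above the minimum at the reactant end of the path at ωB97M-V/def2-TZVP//B3LYP-D3(BJ)/def2-SVP in the gas phase by 5.6 kcal/mol, from 96.4 kcal/mol to 90.8 kcal/mol.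

Now the transition states, bond by bond. The methyl group sits on N6. The bond to ask about at the start is the new one, N6-N2. The hydrogen member's saddle point has an N6-N2 distance of 1.87 Å at the transition state of the hydrogen member. The methyl member's saddle point has an N6-N2 distance of 1.90 Å at the transition state of the methyl member. Next, the bond that N6 gives up: C5-N6 at the transition state of the hydrogen member, 1.55 Å, and N6-C5 at the transition state of the methyl member, 1.55 Å, are about the same.

How far have the bonds come in bond-order terms? A note on definitions: bond orders are Wiberg bond orders in the IAO basis, at B3LYP-D3(BJ)/def2-SVP. On progress, the mean share of their change in bond order that the two forming and breaking bonds have made at the transition state of the hydrogen member, 45%, and that at the transition state of the methyl member, 44%, are about the same. On how evenly the bonds change, the synchronicity at the transition state of the hydrogen member, 0.83, and that at the transition state of the methyl member, 0.83, are about the same. As for position along the path, the transition state is central in both members.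

Where does the step end? At the product side, the reaction energy in electronic energy between the minima at the two ends of the path at ωB97M-V/def2-TZVP//B3LYP-D3(BJ)/def2-SVP in the gas phase for the hydrogen member, 62.3 kcal/mol, is lower than that for the methyl member, 64.1 kcal/mol.

Two further barriers to keep for later reference. The optimised structures yield a barrier for the hydrogen member of 95.9 kcal/mol in electronic energy above the minimum at the reactant end of the path at B3LYP-D3(BJ)/def2-SVP in the gas phase. The other entry is a barrier for the methyl member of 89.7 kcal/mol in electronic energy above the minimum at the reactant end of the path at B3LYP-D3(BJ)/def2-SVP in the gas phase.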